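What does it cost to take this molecule apart in a single elementary step? We put the drawn reaction on the board: `C[C:9]([O:8][C@@H:4]([CH2:3]NC(=O)c1n[nH]c(c1)-c1ccccc1)C)=[O:5]>>C[C:9](=[O:8])[OH:5].c1c(n[nH]c1-c1ccccc1)C(N/[CH:3]=[CH:4]\C)=O`. As drawn, the step is a loss of acetic acid from an acetate.

Let us read the labels with care and ask which groups sit on the reacting atoms. In the reactant, O8 joins the acetyl carbon C9 to C4, and O5 is the carbonyl oxygen on C9. C4 carries a methyl group. Its neighbour C3 carries H3 and an amide nitrogen. That amide bears a five-membered ring with two adjacent nitrogens and a phenyl group.

Two bonds break, O8-C4 and C3-H3, and one forms, O5-H3. H3 moves from C3 to O5. On the product side, C9-O5 turns into a single bond, C9-O8 becomes double, and C4-C3 becomes double.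

So the questions on our board are these. How long are the three drawn bonds at the saddle point? Does H3 stand closer to C3 or to O5 there? Does the acetyl unit share its change evenly between its two carbon-oxygen bonds?

Our yardstick comes from the optimised structure, with an O8-C4 length of 1.44 Å at the path's start and a C3-H3 distance of 1.09 Å in the path's first minimum. For the three drawn bonds, the calculation has 1.29 Å for O5-H3 and 1.98 Å for O8-C4 and 1.34 Å for C3-H3 at the saddle point. Acetic acid, for its part, has O5-H3 measuring 0.98 Å in the path's last minimum.

Lengths alone leave us wanting a second measure, and we define it now. A word on terms: GFN2-xTB gave the bond orders, of Wiberg's kind. For the two bonds that break, we find a bond order of 0.34 for O8-C4 in the transition state and a bond order of 0.43 for C3-H3. The forming bond stands at a bond order of 0.37 for O5-H3.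

Now we look at the acetyl unit, where the computed structure has a bond order of 1.43 for C9-O5 and a bond order of 1.46 for C9-O8. The carbon-carbon bond between the two reacting carbons comes to a bond order of 1.35 for C4-C3.

We can now return to the cost. Turning to the energies, gas-phase electronic energy is meant, measured from the starting minimum. Behind both energies and geometries stands a neural network potential, OrbMol v2. The potential was trained to match ωB97M-V/def2-TZVPD. Electronic energies were corrected by a small network taught on related steps at the potential's target DFT level. For our step we have a barrier that comes to 55.1 kcal/mol. And where does the step finish? We close the board with a reaction energy of 11.1 kcal/mol between the two end minima, where the products stay together as one complex. The barrier comes from a single starting conformer. Electronic energies include no zero-point energy, while a hydrogen moves in this step.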